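Let us put the step on the board and read it from left to right: `COC(=O)[C:2](/[CH:9]=[N:5]/C1OCCO1)=[N+:7]=[N-:1]>>COC(=O)[c:2]1[cH:9][n:5](C2OCCO2)[n:1][n:7]1`. The forecaster thought that the imine nitrogen N5 should give its lone pair to the terminal diazo nitrogen N1. As drawn, from left to right, this step is a ring closure of an alpha-diazoimine to a 1,2,3-triazole.

Let us take the drawing slowly. On the left, C2 carries the ester group and the diazo unit, which runs from C2 through N7 to N1. C9 bears one hydrogen, sits between C2 and N5, and is drawn double to N5. N5 carries a saturated ring with two oxygens. On the right, the product is drawn with a five-membered ring that holds three nitrogens and two carbons. The ester group and the ring with two oxygens stay on the same atoms on both sides. N5-N1 forms, and no bond is drawn as breaking.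

The forecaster pictured the closure of a conjugated chain of five atoms carrying six pi electrons. It reasoned that the reactant would start high in energy. It thought that the ester group on C2 should make N1 more electrophilic, and that the acetal on N5 should slightly weaken that nitrogen as a donor. The forecaster reasoned that an intramolecular closure driven by the gain of the new ring should face a low barrier. The forecaster argued that a strongly exothermic closure should come early. It expected the forming N5-N1 distance to stay long at that point. It expected the chain to largely retain its open-chain bond alternation there.

So we write three questions on the side of the board: the height of the barrier, the length of the forming bond and the look of the saddle point. Now we turn to the calculation, and we want the kind of path between the two ends. The path has a single stage, and its saddle point has a single imaginary frequency of 156i cm-1.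

We need one convention on the board ahead of any energy: the level is ωB97M-V/def2-TZVP//B3LYP-D3(BJ)/def2-SVP in the gas phase and the energies are given in electronic energy with zero-point energy, unless something else is named; a barrier is counted from the reactant at its lowest located minimum. For the whole step, from open chain to ring, the calculation gives a -16.6 kcal/mol reaction energy in electronic energy with zero-point energy between the separate, relaxed molecules of the two sides at ωB97M-V/def2-TZVP//B3LYP-D3(BJ)/def2-SVP in the gas phase.

How high is the climb to the saddle point? Keeping the structures of the saddle point and of the minima on both sides as B3LYP-D3(BJ)/def2-SVP gave them, the barrier in electronic energy with zero-point energy above the reactant at its lowest located minimum in the gas phase is 7.6 kcal/mol at B3LYP-D3(BJ)/def2-SVP, 7.9 kcal/mol at B3LYP/6-31G(d), 11.7 kcal/mol at M06-2X/6-311+G(d,p), 7.8 kcal/mol at PBE0-D3(BJ)/def2-SVP and 9.9 kcal/mol at ωB97M-V/def2-TZVP. The blind forecast of 14.0 kcal/mol for the barrier in electronic energy with zero-point energy above the reactant at its lowest located minimum at ωB97M-V/def2-TZVP//B3LYP-D3(BJ)/def2-SVP in the gas phase came out 4.1 kcal/mol too high.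

What does a surrounding continuum do to this barrier? Going from the gas phase to a conductor-like polarizable continuum model of acetonitrile at B3LYP-D3(BJ)/def2-SVP, in electronic energy, moves the barrier, counted from the reactant at its lowest located minimum, by 0.4 kcal/mol, which counts as about the same. The second model of that medium comes next: going from the gas phase to the SMD (solvation model based on density) continuum model of acetonitrile at B3LYP-D3(BJ)/def2-SVP, in electronic energy, moves the barrier, counted from the reactant at its lowest located minimum, by 0.5 kcal/mol, which counts as about the same. Then the other medium, in the same two models: going from the gas phase to a conductor-like polarizable continuum model of toluene at B3LYP-D3(BJ)/def2-SVP, in electronic energy, moves the barrier, counted from the reactant at its lowest located minimum, by 0.2 kcal/mol, which counts as about the same. To finish this round, going from the gas phase to the SMD (solvation model based on density) continuum model of toluene at B3LYP-D3(BJ)/def2-SVP, in electronic energy, moves the barrier, counted from the reactant at its lowest located minimum, by 0.7 kcal/mol, which counts as about the same.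

Now the geometry, and we begin with the bond that closes the ring. In the optimised ring the calculation has an N5-N1 distance of 1.35 Å at the product end of the path. The saddle point has an N5-N1 distance of 2.21 Å at the transition state. The forecast of 2.05 Å for N5-N1 came out 0.16 Å too short.

For the look of the saddle point we need one definition: by bond order is meant the Wiberg bond order in the IAO basis, by charge the IAO charge, at B3LYP-D3(BJ)/def2-SVP. The new bond appears as N5-N1 with a bond order of 0.33 at the transition state. Along the chain, the same structure has C9-C2 with a bond order of 1.16, N5-C9 with a bond order of 1.73 and N7-N1 with a bond order of 2.24.

Two atoms make the new bond, and we take each in turn. The calculation pairs N5 with a charge of -0.34 e at the reactant end of the path with N5 with a charge of -0.28 e at the transition state. The other partner pairs N1 with a charge of -0.03 e at the reactant end of the path with N1 with a charge of -0.02 e at the transition state.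

How far along the closure is the saddle point? N5-N1 has made 24% of its change in bond order. The blind forecast that the transition state would be early holds: the transition state is early.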